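`CC(C)[C@:8]1([Se@:6](C)=[O:1])CCC[CH2:2]1`

The substrate is built on a five-membered carbocycle. C8 carries an isopropyl group and the selenium atom Se6 besides its two ring bonds, and Se6 bears a methyl group and the oxygen O1. The ring neighbour C2 is a methylene carbon, and H2 is one of its two hydrogens. The step, with labels on the reacting atoms, is `CC(C)[C@:8]1([Se@:6](C)=[O:1])CCC[CH2:2]1>>CC(C)[C:8]1=[CH:2]CCC1.C[Se:6][OH:1]`.

As drawn, from left to right, this step is a selenoxide syn elimination.

Comparing the two sides, H2-O1 forms, H2-C2 breaks and C8-Se6 breaks, while C2-C8 rises to a double bond and Se6-O1 drops to a single bond. O1 and H2 both belong to the substrate, so the hydrogen moves within one molecule. The isopropyl group and the methyl group on selenium stand outside the list of changing bonds. The two products are `CC(C)[C:8]1=[CH:2]CCC1`, which keeps the ring and the isopropyl group, and `C[Se:6][OH:1]`, which holds Se6, O1, H2 and the methyl group.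

The drawing fixes which bonds are involved. It leaves open how long they are at the saddle point, how far each has come there, and how high that point stands.

The forecaster pictured O1 reaching over to H2 while C8-Se6 let go. It reasoned that the substituents on C8 would spread positive character as that bond lengthened, and it concluded that this would favour an early stretch. The forecaster expected H2-C2 to be only part way to breaking, with H2 still closer to C2 than to O1. It judged that C8-Se6 would stand further along than H2-C2 in fractional loss of bond order. The forecaster reasoned that a weak carbon-selenium bond and a willing hydrogen acceptor in O1 would ease the climb.

Bond orders are Wiberg bond orders in the IAO basis and charges are IAO charges, at B3LYP-D3(BJ)/def2-SVP.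

The geometry starts from an H2-C2 distance of 1.10 Å at the reactant end of the path and a C8-Se6 distance of 2.05 Å. The saddle point shows lengths of 1.36 Å for H2-O1 and 1.27 Å for H2-C2 and 2.63 Å for C8-Se6 at the transition state. On the breaking carbon-hydrogen bond, the forecast of 1.32 Å for H2-C2 is 0.05 Å longer than the calculated value and counts as a hit. The forecast of 2.45 Å for C8-Se6 is 0.18 Å shorter than the calculated value.

How far has each bond come? H2-C2 has covered 42% of the way to its product bond order, and H2-O1 has covered 40% of the way to its product bond order. H2-C2 and H2-O1 are about equally far along at the transition state. For the hydrogen in transit, along the path H2-C2 and H2-O1 change together. C8-Se6 has covered 52% of the way to its product bond order at the transition state. The bond order of C8-Se6 at the transition state, 0.38, is smaller than that of H2-C2, 0.55. The blind forecast that C8-Se6 would be further along than H2-C2 at the transition state has the numbers leaning in its favour: they put C8-Se6 ahead, though not by enough on every measure for a firm call. Between the two ring carbons the saddle point has a bond order of 1.27 for C2-C8 at the transition state. On average the three forming and breaking bonds stand at 45% of their change in bond order, and the transition state is central. The path has a single stage.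

What remains is the height of the climb and the place where the step ends. Here the level is ωB97M-V/def2-TZVP//B3LYP-D3(BJ)/def2-SVP in the gas phase, energies are told in electronic energy and a barrier is measured from the minimum at the reactant end of the path, save where something else is named. The calculation gives a barrier of 21.9 kcal/mol at ωB97M-V/def2-TZVP//B3LYP-D3(BJ)/def2-SVP in the gas phase, in electronic energy, above the minimum at the reactant end of the path. The blind forecast of 16.0 kcal/mol for the barrier in electronic energy above the minimum at the reactant end of the path at ωB97M-V/def2-TZVP//B3LYP-D3(BJ)/def2-SVP in the gas phase lies 5.9 kcal/mol under the calculated value. The step as a whole comes out with a -9.2 kcal/mol reaction energy at ωB97M-V/def2-TZVP//B3LYP-D3(BJ)/def2-SVP in the gas phase, in electronic energy, between the minima at the two ends of the path.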